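Read `COC[N:2]=[N+:3]=[N-:6].C[C:5]#[C:9]Br>>COC[n:2]1[n:3][n:6][c:9](Br)[c:5]1C` for the bonds to be made and broken: N2-C5 and N6-C9 are the new ones, while N2-N3, N3-N6 and C5-C9 all remain as bonds in the product. Nothing on the drawing is cut right through.

The step drawn here, read from left to right, is a 1,3-dipolar cycloaddition of an azide to an alkyne.

The azide `COC[N:2]=[N+:3]=[N-:6]` is methoxymethyl azide. Its chain of three nitrogens runs N2, N3, N6. N2 is the inner end, joined to the methylene carbon of the methoxymethyl group. N3 stands in the middle and carries the formal plus charge, and N6 is the outer end and carries the formal minus charge. N2-N3 and N3-N6 are both drawn as double bonds.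

The alkyne `C[C:5]#[C:9]Br` is bromopropyne, a chain of three carbons. C5 carries the methyl group, C9 carries the bromine, and C5-C9 is the triple bond between them.

The drawing pairs the ends of the two molecules in one particular way. N2, the nitrogen with the methoxymethyl group, is joined to C5, the carbon with the methyl group. N6, the bare end of the azide, is joined to C9, the carbon with the bromine. This is the one orientation drawn, and it is the one dealt with here. The methoxymethyl group, the methyl group and the bromine take no part in the bond changes, and each stays on the atom that carried it.

The product `COC[n:2]1[n:3][n:6][c:9](Br)[c:5]1C` is a triazole: a new five-membered ring of N2, N3, N6, C9 and C5, with the methoxymethyl and methyl groups on neighbouring ring atoms, bromine on C9, nothing further on N3 and N6, and neither formal charge left in the drawing.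

Both barriers count from the separated molecules, at B3LYP-D3(BJ)/def2-SVP, with geometries and harmonic frequencies of that level, as ideal gases at 298.15 K and 1 atm each; in this class two molecules meet at the saddle point.

A Gibbs free energy of activation adds to the electronic barrier the changes in zero-point energy, thermal enthalpy and, times minus the temperature, entropy.

The barrier goes from 15.8 kcal/mol in electronic energy to 28.3 kcal/mol in free energy: by +12.5 kcal/mol.

The entropy term alone comes to +12.2 kcal/mol: at the saddle point two molecules move as one unit, and free motion has turned into vibration.

In the 132 reactions counted for this class the median correction is +12.4 kcal/mol, four in five from +11.5 kcal/mol to +14.1 kcal/mol; here it lies inside that range.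

What to try on a further reaction of the class: add 12.4 kcal/mol, allow a margin of 1.7 kcal/mol; at least four cases in five stayed inside that.

Here: 15.8 kcal/mol plus 12.4 kcal/mol makes 28.2 kcal/mol, against 28.3 kcal/mol computed: 0.1 kcal/mol apart, inside the margin.

How often such an estimate holds was counted on some computed cases of the class; for further cases it may hold less often.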